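Let us work through this one together. Both paths start from the same two molecules, and you should look at those before anything else. `CS(=O)(=O)[N:6]=[N+:9]=[N-:4]` is a chain of three nitrogens, N6, N9 and N4, with the methylsulfonyl group on N6 and N4 as the terminal nitrogen. `CC(C)[C:8]#[CH:3]` has a triple bond between two carbons: C8 carries the isopropyl group and C3 carries a hydrogen. Both paths make two new carbon-nitrogen bonds, and both end with the three nitrogens and the two carbons in one ring of five atoms.

So where is the fork? It lies in which carbon meets which nitrogen. The substituted carbon at terminal nitrogen path is drawn `CS(=O)(=O)[N:6]=[N+:9]=[N-:4].CC(C)[C:8]#[CH:3]>>CC(C)[c:8]1[n:4][n:9][n:6](S(C)(=O)=O)[cH:3]1`. Here N6-C3 forms and N4-C8 forms, and the isopropyl group ends up on the ring carbon bonded to N4, as in `CC(C)c1cn(S(C)(=O)=O)nn1`. The substituted carbon at substituted nitrogen path is drawn `CS(=O)(=O)[N:6]=[N+:9]=[N-:4].CC(C)[C:8]#[CH:3]>>CC(C)[c:8]1[n:6](S(C)(=O)=O)[n:9][n:4][cH:3]1`. Here N6-C8 forms and N4-C3 forms, and the ring carbon with the isopropyl group is bonded to the nitrogen with the methylsulfonyl group, as in `CC(C)c1cnnn1S(C)(=O)=O`.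

That leaves you with three open questions. What do the two new bonds look like at each transition state? What barrier does each path have? And in what do the two transition states differ?

Take the substituted carbon at terminal nitrogen path. What distances do you find at its saddle point? The optimised structure has N6-C3 at 2.19 Å and N4-C8 at 2.19 Å at the transition state of the substituted carbon at terminal nitrogen path. Before you ask how far these bonds have come, you need one convention: the charges are IAO charges and the bond orders are of Wiberg's kind, in the IAO basis, at B3LYP-D3(BJ)/def2-SVP. On progress, at the transition state of the substituted carbon at terminal nitrogen path, N4-C8 and N6-C3 are about equally far along.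

Now turn to the substituted carbon at substituted nitrogen path, where the reacting atoms form a ring of five atoms at the saddle point. Its optimised structure has N6-C8 at 2.30 Å and N4-C3 at 2.10 Å at the transition state of the substituted carbon at substituted nitrogen path. And where do the two saddle points stand on their paths? The transition state is early in both paths.

Energies come in at this point. Unless something else is named, an energy here is an electronic energy at ωB97M-V/def2-TZVP on geometries from B3LYP-D3(BJ)/def2-SVP in the gas phase and a barrier is counted from the separated molecules. What barrier does each path have? From the substituted carbon at substituted nitrogen path to the substituted carbon at terminal nitrogen path the barrier in electronic energy above the separated molecules at ωB97M-V/def2-TZVP//B3LYP-D3(BJ)/def2-SVP in the gas phase goes up by 1.8 kcal/mol, from 17.6 kcal/mol to 19.4 kcal/mol. That gives you the verdict: the substituted carbon at substituted nitrogen path is favoured over the substituted carbon at terminal nitrogen path, of the paths computed. And what of the two products? The reaction energy in electronic energy between the separate, relaxed molecules of the two sides at ωB97M-V/def2-TZVP//B3LYP-D3(BJ)/def2-SVP in the gas phase on the substituted carbon at substituted nitrogen path, -66.3 kcal/mol, and that on the substituted carbon at terminal nitrogen path, -66.7 kcal/mol, are about the same.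

Now for the third question, and here you compare charges atom by atom. Begin at N6, the nitrogen with the methylsulfonyl group. The charge on N6 at the transition state of the substituted carbon at substituted nitrogen path, -0.49 e, is more negative than that at the transition state of the substituted carbon at terminal nitrogen path, -0.46 e. And at N4, the terminal nitrogen? The charge on N4 at the transition state of the substituted carbon at substituted nitrogen path, -0.10 e, and that at the transition state of the substituted carbon at terminal nitrogen path, -0.11 e, are about the same. The two carbons come next. The carbon with the isopropyl group shows a charge of 0.04 e on C8 at the transition state of the substituted carbon at substituted nitrogen path and a charge of -0.03 e on C8 at the transition state of the substituted carbon at terminal nitrogen path. The carbon with the hydrogen shows a charge of -0.23 e on C3 at the transition state of the substituted carbon at substituted nitrogen path and a charge of -0.19 e on C3 at the transition state of the substituted carbon at terminal nitrogen path.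

Finally, set one other pair of barriers beside the gap you have already seen: the barrier in electronic energy above the separated molecules at B3LYP-D3(BJ)/def2-SVP in the gas phase on the substituted carbon at terminal nitrogen path, 13.5 kcal/mol, is higher than that on the substituted carbon at substituted nitrogen path, 10.7 kcal/mol.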